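Which groups sit on or next to the reacting atoms of `C/[N:9]=[N+:2](\C)[N-:1]C1CC1.C1C[CH:3]=[CH:7]O1>>C[N:9]1[N:2](C)[N:1](C2CC2)[C@@H:3]2CCO[C@H:7]12`? The molecule `C/[N:9]=[N+:2](\C)[N-:1]C1CC1` holds three nitrogens in a chain: N9, N2, N1. N9 carries a methyl group and is drawn doubly bonded to N2. N2, the middle atom of the chain, carries another methyl group and the formal plus charge. N1 carries the formal minus charge and a cyclopropyl group, a ring of three carbons that is joined to N1 through one of those carbons.

And the other partner? The molecule `[CH:3]1=[CH:7]OCC1` is a five-membered ring with one oxygen in it and a carbon-carbon double bond between C3 and C7. C7 is bonded directly to the ring oxygen. C3 is bonded to a ring methylene, and a further methylene links that one to the oxygen. Each of C3 and C7 carries one hydrogen, and neither carries any other substituent.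

The step drawn here, read from left to right, is a 1,3-dipolar cycloaddition of an azimine to an alkene.

Which atoms meet? The two ends of the nitrogen chain go to the two ends of the double bond. N9-C7 forms, and this new bond joins the methyl-bearing end of the chain to the carbon that carries the ring oxygen. N1-C3 forms as well, and this new bond joins the cyclopropyl-bearing end of the chain to the carbon next to the ring methylene.

What becomes of the bonds that were there already? N9-N2 drops to a single bond, and C7-C3 drops to a single bond. N2-N1 is drawn as a single bond on both sides of the arrow. As drawn, no bond between these atoms is lost.

What does the product look like? It is neutral as drawn, with no formal charges left on the nitrogens. N9, N2 and N1 each keep their groups, and the chain is now closed through C3 and C7 into a new ring of three nitrogens and two carbons. The oxygen ring stays intact and shares the C7-C3 bond with that new ring. C3 and C7 are both stereocentres in the drawn product.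

What shape do the reacting atoms take on the way there? At the saddle point N9, N2, N1, C3 and C7 form a ring of five atoms, and the shape is endo.

How far a bond has come means the share that it has made of its change in Wiberg bond order between the path's two ends; energies are electronic, at B3LYP-D3(BJ)/def2-SVP, in the gas phase, counted from the complex of the two partners. The barrier comes to 22.4 kcal/mol, the reaction energy to -25.6 kcal/mol. The saddle point in numbers: N9-C7 2.12 Å (bond order 0.39) and N1-C3 2.15 Å (bond order 0.39). 39%: so far, on the mean, the two forming bonds have come at the saddle point; over 45 steps of the class, computed alike, the median is 39%, and the middle eight tenths run from 35% to 41%: this step lies inside that span. Up to a reaction energy of -26.9 kcal/mol, their median, these steps make up the more downhill half, with saddle points at a median of 38%; the other half at 40%: in this class the bonds have come less far at the saddle points of the more downhill steps; this step is of the less downhill half. Beside two other classes computed alike, from the most downhill on, each with its median reaction energy and the median of how far the bonds have come at its saddle points: an allylboration of an aldehyde, 67 steps: -36.4 kcal/mol, 38%; this step's class, 45 steps: -26.9 kcal/mol, 39%; a Diels-Alder reaction of an azine with an alkene, 210 steps: -7.0 kcal/mol, 42%. At the more reliable ωB97M-V/def2-TZVP the median reaction energy for the Diels-Alder reaction of an azine with an alkene would be about -13 kcal/mol in place of -7.0 kcal/mol.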